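Take the bonds to be made and broken in `FC(F)(F)[N:4]=[C:2]=[N:5]C(F)(F)F.[O:7]=[CH:6][OH:1]>>FC(F)(F)[NH:4]/[C:2](=[N:5]/C(F)(F)F)[O:7][CH:6]=[O:1]`: N4-H1 and C2-O7 form, and O1-H1 breaks. The step drawn here, read from left to right, is an addition of a carboxylic acid to a carbodiimide over a ring of six, giving the O-acylisourea.

What do you have on the left? Two molecules. One is the carbodiimide `FC(F)(F)[N:4]=[C:2]=[N:5]C(F)(F)F`, with C2 as its central carbon and a trifluoromethyl group on each of its nitrogens, N4 and N5. The other is formic acid, `[O:7]=[CH:6][OH:1]`: O7 is its carbonyl oxygen, O1 its hydroxyl oxygen, H1 the hydrogen on O1, and C6 carries one hydrogen of its own.

Which oxygen binds to C2? The carbonyl oxygen, O7. And which atom takes up H1? It is N4, and N5 bears no hydrogen on either side. What becomes of the double bonds? N4-C2 drops to a single bond, O7-C6 drops to a single bond, and C6-O1 rises to a double bond.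

On the right you have one molecule, `[O:1]=[CH:6][O:7]/[C:2](=[N:5]\C(F)(F)F)[NH:4]C(F)(F)F`. Does anything leave? No: every atom of the two molecules stands in that one product. C6 now belongs to a formyl group, joined to C2 through O7.

Throughout this class two molecules become one; a single level serves throughout, B3LYP-D3(BJ)/def2-SVP in the gas phase, for geometries and harmonic frequencies too; for both reaction energies the reactant side's energy is taken off the product side's: a difference between the separate, relaxed molecules of the two sides. This step's reaction energy: -22.0 kcal/mol in electronic energy, -19.5 kcal/mol with zero-point energy; the correction is +2.5 kcal/mol. Zero-point energy is what vibrations hold even at absolute zero, and the correction is its change from the reactant side to the product side; two molecules end as one, so free motion has turned into further vibrations, and the product side holds more zero-point energy. Across all classes, over 30,156 computed steps in which two molecules become one (none larger than 28 non-hydrogen atoms), +4.5 kcal/mol is the median correction, and from +3.4 kcal/mol to +5.6 kcal/mol lie four in five; for a step whose class is not counted, that gives the rule by the count of molecules: electronic reaction energy plus 4.5 kcal/mol, margin 1.1 kcal/mol. That margin comes from the classes counted, most of them cycloadditions, and holds less often outside them. Narrowed to this class (71 counted steps) the median correction is +2.7 kcal/mol and four in five fall between +2.5 kcal/mol and +3.0 kcal/mol; this step lies at the lower end of that range. The class's rule gives a further step's reaction energy with zero-point energy as its electronic reaction energy plus 2.7 kcal/mol, and its margin is 0.3 kcal/mol, that range's farthest reach from its median, which covers at least four in five of the counted steps; both margins are on the correction between the two kinds of energy, neither on the level's own error. On this step, by the count of molecules alone, -22.0 kcal/mol plus 4.5 kcal/mol gives -17.5 kcal/mol, which lies 2.0 kcal/mol from the computed -19.5 kcal/mol: outside the count's margin of 1.1 kcal/mol. With the class's median instead, -22.0 kcal/mol plus 2.7 kcal/mol makes -19.3 kcal/mol, 0.2 kcal/mol away from the computed -19.5 kcal/mol, inside the class's margin of 0.3 kcal/mol; the nearer estimate is the class's.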